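`CCC(C)(C)[C:2]#[CH:6].C[S:1][OH:9]>>CCC(C)(C)[C:2](=[CH2:6])[S@:1](C)=[O:9]`

`CC(C)(c1ncco1)[C:2]#[CH:6].C[S:1][OH:9]>>CC(C)(c1ncco1)[C:2](=[CH2:6])[S@:1](C)=[O:9]`

Each of the two reactions drawn here, read from left to right, is a syn addition of a sulfenic acid to an alkyne over five centres, giving the vinyl sulfoxide.

The single change between the two structures is one group: the ethyl member carries an ethyl group where the oxazol-2-yl member carries an oxazol-2-yl group, a five-membered ring with one oxygen and one nitrogen, attached through the ring carbon that lies between these two heteroatoms. In both members the alkyne is terminal: C6 bears a hydrogen, and C2 is bonded to a quaternary carbon that also holds two methyl groups. The changed group stands on that quaternary carbon, one atom away from C2, and none of its own atoms is a reacting atom. The partner in both reactions is the same sulfenic acid, in which S1 bears a methyl group and O9, and O9 bears H9. The bond changes are also the same in both: C6-H9 forms, C2-S1 forms and O9-H9 breaks. C6-C2, a triple bond in the alkyne, is a double bond in the product, and S1-O9 goes from a single to a double bond. Each product is a vinyl sulfoxide: C2 carries S1 and the quaternary carbon, C6 is a terminal methylene group holding the former H9, and O9 stays on S1 as the sulfoxide oxygen.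

The geometries come from B3LYP-D3(BJ)/def2-SVP for both kinds of energy, the harmonic frequencies from the same level; no lower barrier is named where the two lie within 1.0 kcal/mol; a barrier means, for both members, the height above the separated molecules; the barriers are given at B3LYP-D3(BJ)/def2-SVP, in the gas phase, all of them; for the free energies every molecule counts as an ideal gas at 1 atm and 298.15 K; two freely moving molecules have become one body at the saddle point, which trades translation and rotation for vibration, and the free energy counts this trade where the electronic energy does not.

In electronic energy one finds a barrier of 6.5 kcal/mol for the ethyl member and of 4.2 kcal/mol for the oxazol-2-yl member; the oxazol-2-yl member's is the lower by 2.3 kcal/mol.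

In free energy the calculation gives 17.2 kcal/mol for the ethyl member and 16.3 kcal/mol for the oxazol-2-yl member; at 0.9 kcal/mol apart the two are too close to call.

The change from electronic energy to free energy moves the ethyl member's barrier by +10.7 kcal/mol and the oxazol-2-yl member's by +12.1 kcal/mol; the gap between the two, counted as the oxazol-2-yl member's barrier less the ethyl member's, changes from -2.3 kcal/mol to -0.9 kcal/mol, by 1.4 kcal/mol.

Taking the counted pairs of the class together, 212 pairs of 169 reactions, a barrier's move has a median size of 10.8 kcal/mol, a gap's move one of 0.3 kcal/mol, and eight of ten gaps move by no more than 0.7 kcal/mol; among the 99 pairs with a called gap in electronic energy the order is the same in free energy for 86, the other way round for none and too close to call for 13; the count takes in this pair too.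

Should a further pair of this class come up, carry the gap over from electronic energy to free energy unchanged and allow 0.7 kcal/mol, which covers eight cases of ten; against a gap's 0.3 kcal/mol, a barrier's own median move is 10.8 kcal/mol: twice as much or more; what is counted is what the change of the kind of energy does to a pair's gap, not the error of the harmonic treatment.

For this pair the gap's move is 1.4 kcal/mol: beyond the 0.7 kcal/mol that covers eight cases of ten; the pair's order, called in electronic energy, comes too close to call in free energy.

How often such an estimate holds was counted on some computed cases of the class; for further cases it may hold less often.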